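Which bonds change when these two molecules meet, and how high is the barrier of the step?

The ring in which the bonds change at the transition state has five atoms, and the labels in the reaction mark them: `C/[N:5]=[N+:3](\C)[N-:2]C(=O)C(F)(F)F.CO/[CH:1]=[CH:6]/C>>CO[C@@H:1]1[N:5](C)[N:3](C)[N:2](C(=O)C(F)(F)F)[C@H:6]1C`. Take the left-hand molecule, `C/[N:5]=[N+:3](\C)[N-:2]C(=O)C(F)(F)F`, slowly, atom by atom. It holds a chain of three nitrogens. N5 carries a methyl group and a double bond to N3. N3 carries a second methyl group and the formal positive charge. N2 carries the formal negative charge and the trifluoroacetyl group, whose carbonyl carbon is bound straight to it. So the chain has two ends, N5 and N2, with N3 between them.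

Now the other molecule, the alkene `C/[CH:6]=[CH:1]/OC`. It offers two carbons: C1 carries the methoxy group and C6 carries a methyl group. A chain of three atoms and a double bond of two atoms make five, and the ring of the product has five atoms.

Which end goes to which carbon? Read it off the product, `CO[C@@H:1]1[N:5](C)[N:3](C)[N:2](C(=O)C(F)(F)F)[C@H:6]1C`. There N5 is bound to C1, so the nitrogen with the methyl group stands next to the carbon with the methoxy group. N2 is bound to C6, so the nitrogen with the trifluoroacetyl group stands next to the carbon with the methyl group. Going round the ring gives C1, N5, N3, N2, C6 and back to C1. Two bonds form, then: N5-C1 and N2-C6. N5-N3 drops to a single bond, and C1-C6 drops to a single bond. The line between N3 and N2 is drawn single on both sides of the arrow. The formal charges on N3 and N2 are absent from the product as drawn: each of the three nitrogens there has three single bonds and bears no charge.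

Energies are electronic, at B3LYP-D3(BJ)/def2-SVP; the barrier is counted from the complex of the two partners; each number in a solvent rests on single points at the gas-phase geometries and is set against the gas phase; 0.5 kcal/mol or less counts as about the same. The saddle point here is the endo one, with N5, N3, N2, C6 and C1 in its ring. Endo and exo go by the alkene's methyl group here, and not by its ether group. For this step the calculation gives a barrier of 15.0 kcal/mol in the gas phase. The conductor-like model raises the barrier by 1.4 kcal/mol in acetonitrile and raises it by 0.8 kcal/mol in toluene. SMD raises the barrier by 1.6 kcal/mol in acetonitrile and raises it by 0.6 kcal/mol in toluene. For each solvent the two continuum models, the conductor-like one and SMD, give barriers within 0.5 kcal/mol of each other. Charges are IAO charges. The labelled atoms are N5, N3 and N2 of the nitrogen chain and C1 and C6 of the alkene; at them N5-C1 and N2-C6 form, N5-N3 drops to a single bond, and C1-C6 drops to a single bond. At the transition state the labelled atoms bear 0.27 e less charge, signs aside, than at the reactant end of the path. In every 100 steps computed alike whose labelled atoms bear over 0.10 e less charge, signs aside, at the transition state, acetonitrile in the conductor-like model lowers the barrier in 31, raises it in 34 and leaves it about the same in 35: this step belongs to the 34 with the higher barrier; in SMD acetonitrile raises this step's barrier.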